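Where between reactant and product does the transition state of this step lie? I start from the drawing: `CCS[Si:5]C.C1CC1[SiH3:2]>>CCS[Si@H:5](C)[SiH2:2]C1CC1`. As drawn, from left to right, this step is an insertion of a silylene into the Si-H bond of a hydrosilane. The silylene in this step bears a group bonded through sulfur on its silicon. I name the two molecules next: partner A is `CCS[Si:5]C`, which bears Si5, and partner B is `[SiH3:2]C1CC1`, which bears Si2 and H2.

I read off the groups. Si5 carries a methyl group and a sulfur, and that sulfur carries an ethyl group. Those are its two substituents as drawn. Partner B has a ring of three carbons. Si2 carries that ring and three hydrogens, and H2 is one of them. In the product, Si5 bears the sulfur, the methyl group, Si2 and the former H2. Two bonds form, Si5-Si2 and Si5-H2. One bond breaks, Si2-H2. What do these three bonds look like at the saddle point? Which partner gives electrons? What does it cost to bend each partner into shape? How high is the barrier? I take these in turn.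

I go to the saddle point. It has a single imaginary frequency of 361i cm-1. The optimised structure has lengths of 2.45 Å for Si5-Si2 and 1.70 Å for Si5-H2 and 1.71 Å for Si2-H2 at the transition state. I set these beside the ends of the path. I find an Si2-H2 distance of 1.51 Å at the reactant end of the path. I also find an Si5-Si2 distance of 2.35 Å at the product end of the path and an Si5-H2 distance of 1.49 Å.

I want a measure of progress next. Charges are IAO charges and bond orders are Wiberg bond orders in the IAO basis, at B3LYP-D3(BJ)/def2-SVP. How far has each bond come? Si5-Si2 has covered 58% of the way to its product bond order at the transition state. Si5-H2 has covered 55% of the way to its product bond order. Si2-H2 has covered 53% of the way to its product bond order. On average the three forming and breaking bonds stand at 55% of their change in bond order, and the calculation gives a synchronicity of 0.97 at the transition state. So where does the saddle point lie? This is a central transition state, and along the path the bonds change in one stage.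

Now for energies. The setting, unless another is named: free energy (low modes after Grimme, 1 atm), ωB97M-V/def2-TZVP//B3LYP-D3(BJ)/def2-SVP, the gas phase, with a barrier measured from the complex of the two partners. Which partner gives electrons? The gap from the HOMO of partner B to the LUMO of partner A at B3LYP-D3(BJ)/def2-SVP, 6.1 eV, is smaller than the gap from the HOMO of partner A to the LUMO of partner B at B3LYP-D3(BJ)/def2-SVP, 7.2 eV. In the computed structure, partner B has given up 0.12 e of charge at the transition state, and partner A has taken up 0.12 e of charge at the transition state.

What does the bending cost? The electronic distortion energy of partner A at B3LYP-D3(BJ)/def2-SVP in the gas phase, 9.3 kcal/mol, is smaller than that of partner B, 18.6 kcal/mol. I put that beside the attraction between the partners. The 9.3 kcal/mol of electronic energy to distort partner A, the 18.6 kcal/mol of electronic energy to distort partner B and the electronic interaction energy of -21.2 kcal/mol between them add up to the barrier of 6.7 kcal/mol in electronic energy above the separated molecules at B3LYP-D3(BJ)/def2-SVP in the gas phase.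

How high is the barrier of the step itself? I arrive at an 11.9 kcal/mol barrier above the complex of the two partners, in free energy (low modes after Grimme, 1 atm) at ωB97M-V/def2-TZVP//B3LYP-D3(BJ)/def2-SVP in the gas phase. Where does the step end? I land on a reaction energy of -30.5 kcal/mol between the minima at the two ends of the path, in free energy (low modes after Grimme, 1 atm) at ωB97M-V/def2-TZVP//B3LYP-D3(BJ)/def2-SVP in the gas phase.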